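The phenoxy member: `O=[c:4]1[o:5][n:6][c:2](-[c:1]2ccc(Oc3ccccc3)nc2)[o:3]1>>O=[C:4]=[O:5].c1ccc(Oc2cc[c:1]([N:6]=[C:2]=[O:3])cn2)cc1`. The oxazol-2-yl member: `O=[c:4]1[o:5][n:6][c:2](-[c:1]2ccc(-c3ncco3)nc2)[o:3]1>>O=[C:4]=[O:5].c1coc(-c2cc[c:1]([N:6]=[C:2]=[O:3])cn2)n1`.

The two reactions shown share their class: either one, taken from left to right as drawn, is a loss of carbon dioxide from a dioxazolone to an isocyanate (the Lossen type).

In both members the atoms whose bonds change are the same: the five-membered ring of C2, O3, C4, O5 and N6, with a carbonyl oxygen on C4, and C1 of a pyridine ring, attached to C2. That dioxazolone is the single molecule on the left-hand side of each reaction. The right-hand side of each holds two molecules: carbon dioxide, made up of C4, O5 and the carbonyl oxygen, and an isocyanate, in which N6 is bound to C1 and to C2, and C2 to O3. The C1-N6 bond is new on the right-hand side. The C1-C2, N6-O5 and C4-O3 bonds are gone, and with them the five-membered ring. C2-O3 rises to a double bond, and so does O5-C4.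

The one group that is changed is the substituent on the pyridine ring: a phenoxy group, linked through its oxygen, in the phenoxy member, and an oxazol-2-yl group, linked through the ring carbon between its oxygen and its nitrogen, in the oxazol-2-yl member. The pyridine carbon that bears it is bonded to the pyridine nitrogen. Neither that carbon nor its ring neighbours have a bond that changes. On both sides of each reaction it lies three bonds from C1.

Structures are not part of the comparison: reactants and products are those of B3LYP-D3(BJ)/def2-SVP, and so are the harmonic frequencies; what is compared throughout is the reaction energy at B3LYP-D3(BJ)/def2-SVP in the gas phase; a reaction energy is, for both members, the difference between the separate, relaxed molecules of the two sides, left-hand side subtracted from right-hand side; lower means more negative or less positive, and a lower member is named only where the two differ by more than 1.0 kcal/mol; free energy is meant at 298.15 K, with each molecule as an ideal gas at 1 atm; two product molecules have more free motion than the one reactant had, and only the free energy counts that gain of entropy. Taken in electronic energy, the reaction energy is -40.1 kcal/mol in the phenoxy member's case and -42.0 kcal/mol in the oxazol-2-yl member's; the oxazol-2-yl member's reaction energy is the lower of the two, by 1.9 kcal/mol. In free energy the reaction energy of the phenoxy member is -54.3 kcal/mol and that of the oxazol-2-yl member -56.0 kcal/mol: the oxazol-2-yl member is lower in reaction energy by 1.7 kcal/mol. The difference, the oxazol-2-yl member's reaction energy less the phenoxy member's, is what a formal exchange would cost or give: the oxazol-2-yl member's reaction forwards together with the phenoxy member's backwards. The step from electronic energy to free energy changes the reaction energy of the phenoxy member by -14.2 kcal/mol and that of the oxazol-2-yl member by -14.0 kcal/mol; that takes the difference from -1.9 kcal/mol to -1.7 kcal/mol: a change of 0.2 kcal/mol. Within the class (269 counted pairs from 190 reactions), 0.3 kcal/mol is the median size of a difference's change, 14.1 kcal/mol that of a reaction energy's shift; in eight pairs out of ten the change is 0.6 kcal/mol or less; a lower member is named in electronic energy in 104 pairs; in free energy that member stays lower in 93, gives way in none, and the call is too close in 11; this pair is part of that count. If the pair is a new one of this class, the difference in free energy can be put equal to the one in electronic energy, a rule that is off by 0.6 kcal/mol or less eight times out of ten; the lower member stays the lower in 93 of 104 pairs that can be ranked; for a single reaction energy the median shift is 14.1 kcal/mol, two times the difference's 0.3 kcal/mol or more; the counts compare one setting with the other and give no verdict on the harmonic treatment. This pair's own difference changes by 0.2 kcal/mol between the two settings, within the rule's 0.6 kcal/mol; the ranking is the same both times: the oxazol-2-yl member lies lower in electronic energy and in free energy.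

How often such an estimate holds was counted on some computed cases of the class; for further cases it may hold less often.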